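`N#C[C@@H:4]1[C:2](=O)[CH:6]=[C:9]1c1ccccc1`

The bonds in question are C2-C4, C2-C6, C9-C4 and C6-C9, all of them in the drawn step `N#C[C@@H:4]1[C:2](=O)[CH:6]=[C:9]1c1ccccc1>>N#C/[CH:4]=[C:9](\c1ccccc1)[CH:6]=[C:2]=O`. C2-C4 breaks, and the drawing shows no new bond between atoms that were apart. In the same step C2-C6 rises to a double bond, C9-C4 rises to a double bond and C6-C9 drops to a single bond. The reactant `N#C[C@@H:4]1[C:2](=O)[CH:6]=[C:9]1c1ccccc1` is a four-membered carbon ring that holds a ketone, a ring double bond, a cyano group and a phenyl group. In the labelled structure the carbonyl carbon is C2, the cyano group stands on C4, the phenyl group stands on C9, and C6 bears one hydrogen. The product `N#C/[CH:4]=[C:9](/[CH:6]=[C:2]=O)c1ccccc1` is an open chain: C4 keeps the cyano group and is doubly bonded to C9, while C2 is doubly bonded to both C6 and its oxygen.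

The step drawn here, read from left to right, is an electrocyclic ring opening of a cyclobutenone to a vinylketene.

How high is the saddle point between these two minima? What becomes of that number when the kind of energy changes? Where does the product minimum lie relative to the reactant minimum?

A number needs its convention, and here energies are given in electronic energy at ωB97M-V/def2-TZVP//B3LYP-D3(BJ)/def2-SVP in the gas phase and a barrier is counted from the minimum at the reactant end of the path, unless something else is named. The ring opening then has a barrier that comes to 21.5 kcal/mol in electronic energy above the minimum at the reactant end of the path at ωB97M-V/def2-TZVP//B3LYP-D3(BJ)/def2-SVP in the gas phase. The bare electronic energy is the starting point for every further kind. Zero-point energy comes next, and the step shows a barrier that comes to 20.1 kcal/mol in electronic energy with zero-point energy above the minimum at the reactant end of the path at ωB97M-V/def2-TZVP//B3LYP-D3(BJ)/def2-SVP in the gas phase. For the same change of kind, the barrier, counted from the minimum at the reactant end of the path, falls by 1.4 kcal/mol when electronic energy with zero-point energy takes the place of electronic energy at B3LYP-D3(BJ)/def2-SVP in the gas phase. Enthalpy is the following kind, with a barrier that comes to 20.0 kcal/mol in enthalpy above the minimum at the reactant end of the path at ωB97M-V/def2-TZVP//B3LYP-D3(BJ)/def2-SVP in the gas phase. For this change of kind, the barrier, counted from the minimum at the reactant end of the path, falls by 1.5 kcal/mol when enthalpy takes the place of electronic energy at B3LYP-D3(BJ)/def2-SVP in the gas phase.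

The next kind is the quantity that enters the rate constant in transition-state theory: the difference between the transition state and the starting minimum at constant temperature and pressure, with thermal motion included. The ring opening has a barrier that comes to 20.2 kcal/mol in free energy (harmonic, 1 atm) above the minimum at the reactant end of the path at ωB97M-V/def2-TZVP//B3LYP-D3(BJ)/def2-SVP in the gas phase. For this kind, the barrier, counted from the minimum at the reactant end of the path, falls by 1.3 kcal/mol when free energy (harmonic, 1 atm) takes the place of electronic energy at B3LYP-D3(BJ)/def2-SVP in the gas phase. The treatment of the low modes is the next choice, and it gives a barrier that comes to 20.1 kcal/mol in free energy (low modes after Grimme, 1 atm) above the minimum at the reactant end of the path at ωB97M-V/def2-TZVP//B3LYP-D3(BJ)/def2-SVP in the gas phase. Seen as a shift, the barrier, counted from the minimum at the reactant end of the path, falls by 1.4 kcal/mol when free energy (low modes after Grimme, 1 atm) takes the place of electronic energy at B3LYP-D3(BJ)/def2-SVP in the gas phase. The standard state is the remaining choice. The harmonic treatment then gives a barrier that comes to 20.2 kcal/mol in free energy (harmonic, 1 M) above the minimum at the reactant end of the path at ωB97M-V/def2-TZVP//B3LYP-D3(BJ)/def2-SVP in the gas phase. The Grimme treatment gives a barrier that comes to 20.1 kcal/mol in free energy (low modes after Grimme, 1 M) above the minimum at the reactant end of the path at ωB97M-V/def2-TZVP//B3LYP-D3(BJ)/def2-SVP in the gas phase.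

The step leads to the open chain. The step has a -1.5 kcal/mol reaction energy in electronic energy between the minima at the two ends of the path at ωB97M-V/def2-TZVP//B3LYP-D3(BJ)/def2-SVP in the gas phase. The geometry level gives a -3.4 kcal/mol reaction energy in electronic energy between the minima at the two ends of the path at B3LYP-D3(BJ)/def2-SVP in the gas phase.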